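`[H]/N=[C:4](\[C:9](N)=[C:2](C)C)[CH3:3]`

In both members a methyl carbon, C3, is bonded to the imine carbon C4 in the reactant and to the alkene carbon C2 in the product. C3-C4 breaks and C3-C2 forms. C9 stands between C4 and C2 and is bonded to both, and with C3 these atoms make up the four-membered ring of reacting atoms at the saddle point. C2 carries two further methyl groups, and in the product it is the centre of a tert-butyl group. C4 carries the imine nitrogen. The amino member is `[H]/N=[C:4](\[C:9](N)=[C:2](C)C)[CH3:3]>>C[C:2](C)([C:9](N)=[C:4]=N)[CH3:3]`, and the hydroxy member is `[H]/N=[C:4](\[C:9](O)=[C:2](C)C)[CH3:3]>>C[C:2](C)([C:9](O)=[C:4]=N)[CH3:3]`. The one change sits on C9: an amino group in `[H]/N=[C:4](/[CH3:3])[C:9](N)=[C:2](C)C`, a hydroxy group in `[H]/N=[C:4](/[CH3:3])[C:9](O)=[C:2](C)C`. C9 itself gains and gives up no bond to C3, but it is the direct neighbour of both carbons that do.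

From the structures alone, the forecaster reasoned that the lone pair of the group on C9 feeds into the adjacent double bond and, through it, into the imine; that last link is mistaken, since the donation goes to C2 and the imine is only cross-conjugated with the group. The forecaster judged the amino group to be the stronger donor of the two, so the amino reactant should be stabilised more by the assumed delocalisation. At the transition state this contribution was expected to be reduced, and the cumulated product was thought to reward a strong donor poorly. The forecaster concluded that the amino member would give up more of its stabilisation than the hydroxy member. The forecaster assumed that the shift would be difficult for both members and that the effect of the group would be slight beside that.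

For the energies, barriers are counted from the reactant as the data set optimised it on its own; unless something else is named they are given in electronic energy, in the gas phase, at B3LYP-D3/TZVP. The energies are the RGD1 data set's own, at B3LYP-D3/TZVP; the set assigned each saddle point to its reaction with a trained classifier and reports no path followed from any of them at a DFT level; bond orders and charges are ours, at B3LYP-D3(BJ)/def2-SVP on the data set's geometries. The calculation gives the effect of the exchange directly: the barrier in electronic energy at B3LYP-D3/TZVP in the gas phase (above the reactant as the data set optimised it on its own) of the hydroxy member lies 2.5 kcal/mol above that of the amino member. On which member has which barrier: the blind forecast that the hydroxy member would have the lower barrier does not hold: the barrier in electronic energy at B3LYP-D3/TZVP in the gas phase (above the reactant as the data set optimised it on its own) for the hydroxy member, 89.0 kcal/mol, is higher than that for the amino member, 86.5 kcal/mol. On the size of the gap: the blind forecast of 3.0 kcal/mol for the gap by which the hydroxy member would lie below the other, both barriers taken in electronic energy at B3LYP-D3/TZVP in the gas phase (above the reactant as the data set optimised it on its own), came out 5.5 kcal/mol too large.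

The two saddle points are now set side by side. For bond orders and charges, bond orders are Wiberg bond orders in the IAO basis and charges are IAO charges, at B3LYP-D3(BJ)/def2-SVP on the data set's geometries. The breaking and forming bonds to C3 come next, member by member. In the calculation, C3-C4 at the transition state of the amino member, 2.14 Å, is shorter than C3-C2, 2.26 Å. For the other member, C3-C4 at the transition state of the hydroxy member, 2.15 Å, is shorter than C3-C2, 2.27 Å. Across the pair, the two members are about the same in the C3-C2 distance, the C3-C4 distance, the charge on C3, the charge on C4 and the charge on C2, all at the transition state. On the position of the saddle point between the two sides: the transition state is central in both members. What remains is the energy of the product side, where the calculation finds that the reaction energy in electronic energy at B3LYP-D3/TZVP in the gas phase (between the molecules of the two sides, each as the data set optimised it on its own) for the hydroxy member, 16.1 kcal/mol, is higher than that for the amino member, 14.6 kcal/mol.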